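In `C[N+:4]([C-:9](C1CC1)[CH:5]=[CH2:2])=[CH2:3]>>C[N:4]1[C:9](C2CC2)=[CH:5][CH2:2][CH2:3]1`, the left-hand structure has a nitrogen, N4, with a formal positive charge; it carries a methyl group and is double-bonded to the methylene carbon C3. Its third neighbour, C9, bears the formal negative charge, a cyclopropyl group and a vinyl unit in which C5 is double-bonded to the methylene end C2. The step drawn here, read from left to right, is a 1,5-electrocyclisation of a C-vinyl azomethine ylide.

The one bond that forms is C3-C2. The drawn product contains a five-membered ring with the nitrogen in it. The drawing also demands three changes of bond order: C9-C5 rises to a double bond, N4-C3 drops to a single bond and C5-C2 drops to a single bond. Neither substituent moves: the methyl group remains on N4 and the cyclopropyl group on C9.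

This leaves several open questions. How far apart are the two methylene ends at the saddle point? How much of the new bond exists there, and where do the three other bonds stand? Does the charge on either methylene end change on the way? How high is the barrier, and where does the step end?

The charges are IAO charges and the bond orders are of Wiberg's kind, in the IAO basis, at B3LYP-D3(BJ)/def2-SVP. The optimised saddle point has C3-C2 measuring 2.46 Å at the transition state, and the path ends with C3-C2 measuring 1.54 Å at the product end of the path. The new bond shows a C3-C2 bond order of 0.43 at the transition state, and C3-C2 has covered 31% of the way to its product bond order. The same structure carries a C9-C5 bond order of 1.46, an N4-C3 bond order of 1.29 and a C5-C2 bond order of 1.47. This is an early transition state, and along the path the bonds change in one stage.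

Now the two methylene ends. The calculation places -0.33 e on C3 at the reactant end of the path and -0.36 e on C2. The same two atoms then carry -0.27 e on C3 at the transition state and -0.34 e on C2.

What does it cost to reach this structure? Barriers are counted from the reactant at its lowest located minimum; unless something else is named they are given in electronic energy, in the gas phase, at ωB97M-V/def2-TZVP//B3LYP-D3(BJ)/def2-SVP. On the geometries optimised at B3LYP-D3(BJ)/def2-SVP, the saddle point's and those of the minima on both sides, the barrier in electronic energy above the reactant at its lowest located minimum in the gas phase comes to 12.7 kcal/mol at B3LYP-D3(BJ)/def2-SVP, 12.2 kcal/mol at B3LYP-D3(BJ)/6-31G(d), 13.5 kcal/mol at B3LYP-D3(BJ)/def2-TZVP, 11.8 kcal/mol at PBE0-D3(BJ)/def2-SVP and 11.5 kcal/mol at ωB97M-V/def2-TZVP.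

What happens to the barrier in a continuum solvent? Going from the gas phase to the SMD (solvation model based on density) continuum model of acetonitrile at B3LYP-D3(BJ)/def2-SVP, in electronic energy, moves the barrier, counted from the reactant at its lowest located minimum, by 0.5 kcal/mol, which counts as about the same.

The step ends with a reaction energy in electronic energy between the separate, relaxed molecules of the two sides at ωB97M-V/def2-TZVP//B3LYP-D3(BJ)/def2-SVP in the gas phase that comes to -46.1 kcal/mol.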